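`COC(=O)[C:7]1=[CH:9][CH:1]=[CH:5]C1.C[N:3]=[CH2:2]>>COC(=O)[C@:7]12C[C@H:5]([CH:1]=[CH:9]1)[CH2:2][N:3]2C`

`CC[C:7]1=[CH:9][CH:1]=[CH:5]C1.C[N:3]=[CH2:2]>>CC[C@:7]12C[C@H:5]([CH:1]=[CH:9]1)[CH2:2][N:3]2C`

As drawn, from left to right, either reaction is a hetero-Diels-Alder reaction of a diene with a heterodienophile.

One change between the two structures: the methoxycarbonyl member carries a methoxycarbonyl group on C7, and the ethyl member carries an ethyl group there. Everything else is drawn the same. That makes C7 the spot to keep in mind: the changed group sits directly on a reacting atom, one end of the diene, and C7 gains a bond to N3.

The diene in each member is a five-membered carbon ring. C7, C9, C1 and C5 are the four diene carbons, with double bonds C9-C7 and C5-C1, and an unlabelled methylene carbon closes the ring between C5 and C7. The heterodienophile is the same imine in both: a methylene end, C2, double-bonded to N3, which bears a methyl group.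

Two bonds form, C5-C2 and C7-N3. No connection between atoms is lost outright. C9-C7, C5-C1 and C2-N3 each drop to a single bond, and C1-C9 rises to a double bond.

Each product is a bicyclic amine: a new six-membered ring runs through C7, C9, C1, C5, C2 and N3, and the unlabelled methylene carbon bridges C5 and C7.

Either member's barrier starts from the separated molecules; the numbers compared are barriers at B3LYP-D3(BJ)/def2-SVP in the gas phase; which barrier is the lower is said only for gaps over 1.0 kcal/mol; the geometries come from B3LYP-D3(BJ)/def2-SVP for both kinds of energy, the harmonic frequencies from the same level; 298.15 K and 1 atm, ideal gas, are the conditions of the free energies; two freely moving molecules have become one body at the saddle point, which trades translation and rotation for vibration, and the free energy counts this trade where the electronic energy does not. Each member's transition state is the exo one; the endo paths are not compared here.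

In electronic energy the calculation gives 21.0 kcal/mol for the methoxycarbonyl member and 20.3 kcal/mol for the ethyl member; the gap, 0.7 kcal/mol, is too close to call.

In free energy, the methoxycarbonyl member has a barrier of 36.1 kcal/mol and the ethyl member one of 34.9 kcal/mol: the ethyl member has the lower one, by 1.2 kcal/mol.

The barriers move by +15.1 kcal/mol for the methoxycarbonyl member and by +14.6 kcal/mol for the ethyl member between electronic energy and free energy; taken as the ethyl member's barrier less the methoxycarbonyl member's, the gap is -0.7 kcal/mol in electronic energy and -1.2 kcal/mol in free energy, a move of 0.5 kcal/mol.

Over 509 counted pairs, made of 516 reactions of this class, by size, the median move is 15.2 kcal/mol for a barrier and 0.4 kcal/mol for a gap, and eight gaps of ten move by 0.7 kcal/mol or less; of the 357 pairs whose gap is called in electronic energy, the order is kept in free energy by 325, turned round by none and too close to call for 32; the count holds this pair too.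

When a further pair of the class is taken up, the gap in free energy is estimated as the gap in electronic energy, plus or minus 0.7 kcal/mol in eight cases of ten; the barriers themselves move at least twice as far: 15.2 kcal/mol in the median against 0.4 kcal/mol; how true the harmonic treatment is lies outside these numbers.

This pair's own move of the gap, 0.5 kcal/mol, lies within the 0.7 kcal/mol of eight in ten; in electronic energy the two are too close to call; in free energy the ethyl member has the lower barrier.

How often such an estimate holds was counted on some computed cases of the class; for further cases it may hold less often.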